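My notes give several numbers for the barrier of one rearrangement; which of them is the barrier?

Let us take it slowly and begin with the structures, because each number belongs to the same saddle point of this step: `O=[N+]([O-])c1cccc(/[CH:2]=[CH:5]/[O:1][CH2:4][CH:9]=[CH2:3])c1>>O=[N+]([O-])c1cccc([C@H:2]([CH2:3][CH:9]=[CH2:4])[CH:5]=[O:1])c1`. The benzene ring, with its nitro group meta to the side chain, stands on C2. C2 is doubly bonded to C5, and C5 carries O1. O1 links to the methylene carbon C4, C4 is joined to C9, and C9 is doubly bonded to the terminal methylene carbon C3. So C2 and C3 are the two carbon ends of a chain that runs through C5, O1, C4 and C9.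

Comparing the two sides, C2-C3 forms and O1-C4 breaks. In the same step C5-O1 rises to a double bond and C4-C9 rises to a double bond, while C2-C5 drops to a single bond and C9-C3 drops to a single bond. As drawn, from left to right, this step is a Claisen-type [3,3]-sigmatropic rearrangement of an allyl vinyl or allyl aryl ether, sulfide or amine. The reacting atoms form a ring of six atoms at the saddle point, and its shape is a chair.

Three questions are now open. How high does that saddle point stand? From which point is the climb counted? What becomes of the number when the geometries stay and the level of theory changes?

Every count needs a convention, and ours is this: unless something else is named, an energy here is an electronic energy at ωB97M-V/def2-TZVP on geometries from B3LYP-D3(BJ)/def2-SVP in the gas phase and a barrier is counted from the reactant at its lowest located minimum. This step then has a barrier of 31.7 kcal/mol above the reactant at its lowest located minimum, in electronic energy at ωB97M-V/def2-TZVP//B3LYP-D3(BJ)/def2-SVP in the gas phase.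

The path also begins at a minimum of its own, which offers another starting point. Counting from there, the step has a barrier of 31.0 kcal/mol above the minimum at the reactant end of the path, in electronic energy at ωB97M-V/def2-TZVP//B3LYP-D3(BJ)/def2-SVP in the gas phase.

Now keep the structures in place and change only the method. On the geometries optimised at B3LYP-D3(BJ)/def2-SVP, the saddle point's and those of the minima on both sides, the barrier in electronic energy above the reactant at its lowest located minimum in the gas phase comes to 26.5 kcal/mol at B3LYP-D3(BJ)/def2-SVP, 25.0 kcal/mol at B3LYP-D3(BJ)/def2-TZVP, 31.4 kcal/mol at M06-2X/6-311+G(d,p), 32.5 kcal/mol at M06-2X/6-31G(d) and 31.7 kcal/mol at ωB97M-V/def2-TZVP.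

Each of the other levels can also be compared directly with the level that produced the geometries. Begin with the same functional and a new basis set. Set against B3LYP-D3(BJ)/def2-SVP, B3LYP-D3(BJ)/def2-TZVP//B3LYP-D3(BJ)/def2-SVP lowers the barrier, counted from the reactant at its lowest located minimum, by 1.5 kcal/mol; both barriers are in electronic energy in the gas phase.

Now turn to the other functional, with its two basis sets. Set against B3LYP-D3(BJ)/def2-SVP, M06-2X/6-311+G(d,p)//B3LYP-D3(BJ)/def2-SVP raises the barrier, counted from the reactant at its lowest located minimum, by 4.9 kcal/mol; both barriers are in electronic energy in the gas phase. The second basis set gives its own comparison. Set against B3LYP-D3(BJ)/def2-SVP, M06-2X/6-31G(d)//B3LYP-D3(BJ)/def2-SVP raises the barrier, counted from the reactant at its lowest located minimum, by 6.0 kcal/mol; both barriers are in electronic energy in the gas phase.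

That leaves the destination. The product is `O=[N+]([O-])c1cccc([C@H:2]([CH2:3][CH:9]=[CH2:4])[CH:5]=[O:1])c1`, in which C2 carries the benzene ring, the aldehyde carbon C5 and the allyl chain attached through C3.

This step has a reaction energy of -14.7 kcal/mol between the minima at the two ends of the path, in electronic energy at ωB97M-V/def2-TZVP//B3LYP-D3(BJ)/def2-SVP in the gas phase.

It shows a reaction energy of -11.7 kcal/mol between the minima at the two ends of the path, in electronic energy at B3LYP-D3(BJ)/def2-SVP in the gas phase.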